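The bonds to make and break can be read off this drawing, `C/[N:2]=[CH:6]/[CH:7]=[CH:3]\[O:8][C:1](=O)N1CCCC1>>C[N:2](/[CH:6]=[CH:7]\[CH:3]=[O:8])[C:1](=O)N1CCCC1`: N2-C1 forms and O8-C1 breaks. As drawn, from left to right, this step is a 1,5-shift of an acyl group from oxygen to nitrogen. The reactant is a carbamate: C1 carries a carbonyl oxygen and the nitrogen of a pyrrolidine ring, and its remaining bond runs to O8. O8 stands on C3, a carbon with one hydrogen, joined by a double bond to C7. A single bond joins C7 to C6, the carbon of an imine whose nitrogen, N2, bears a methyl group. As drawn, C6 and O8 stand cis across the C7-C3 double bond, while the methyl group and C7 stand trans across the N2-C6 double bond. The product is a urea: C1 now links the pyrrolidine nitrogen to N2, which also bears the methyl group and C6. Along the chain from N2 to O8, N2-C6 drops to a single bond, C6-C7 rises to a double bond, C7-C3 drops to a single bond and C3-O8 rises to a double bond. C3 is now an aldehyde carbon, and N2 and C3 stand cis across the C6-C7 double bond. One level serves throughout, B3LYP-D3(BJ)/def2-SVP, and the energies are electronic; nothing was optimised in a solvent model: the gas-phase geometries are kept, and the energy in such a model is computed on them as they are; a barrier is counted from the reactant at its lowest located minimum. The barrier of this step is 19.6 kcal/mol in the gas phase, 18.4 kcal/mol in a conductor-like polarizable continuum model of acetonitrile: the change of medium shifts the barrier by -1.2 kcal/mol. Across the 155 steps counted in this class, the median shift of the barrier is -1.8 kcal/mol; eight of ten lie between -2.9 kcal/mol and -0.5 kcal/mol; this step, itself counted, lies within that span. With a further step of the class in view, the barrier in the conductor-like model of acetonitrile is estimated as the one in the gas phase less 1.8 kcal/mol, the margin being 1.3 kcal/mol (so far does the span reach from its median); the margin is on the shift alone, not on how true the continuum model is; with 1.3 kcal/mol of margin on 1.8 kcal/mol, eight cases of ten share the sign of the shift, while its size runs from -2.9 kcal/mol to -0.5 kcal/mol. This step's barrier by the rule is 19.6 kcal/mol less 1.8 kcal/mol, which is 17.8 kcal/mol, and the calculation in the conductor-like model of acetonitrile has 18.4 kcal/mol, and that leaves 0.6 kcal/mol, inside the margin; the barrier in the gas phase, left as it is, lies 1.2 kcal/mol from the value computed in the conductor-like model of acetonitrile.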